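`C[C:9](C)=[N+:6]=[N-:5].CC(C)(C)C[C:8]#[CH:1]`

Five reacting atoms, C9, N6, N5, C8 and C1, make up the ring in which the bonds change at the saddle point of `C[C:9](C)=[N+:6]=[N-:5].CC(C)(C)C[C:8]#[CH:1]>>CC(C)(C)C[C:8]1=[CH:1][C:9](C)(C)[N:6]=[N:5]1`. As drawn, from left to right, this step is a 1,3-dipolar cycloaddition of a diazo compound to an alkyne.

What can be read off before any energy is asked for? On the left, C9 carries two methyl groups and is joined to N6, which is joined to the terminal N5. In the alkyne, C1 bears the hydrogen and C8 bears a methylene group with a tert-butyl group on it. Two bonds form, C9-C1 and N5-C8. C9-N6 drops to a single bond. C1-C8, drawn triple on the left, is drawn double in the product, where N6 and N5 are joined by a double bond.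

Where do the structures behind the energies come from? The saddle point and the minima on both sides were optimised at B3LYP-D3(BJ)/def2-SVP; each other level named here is a single point on those geometries.

Three questions stay open. How high is the barrier at each level? What reaction energy goes with it? By how much does each barrier stand apart from the one at the level of the geometry?

A barrier needs a convention before it means anything. What follows is electronic energy at B3LYP-D3(BJ)/def2-SVP in the gas phase, with each barrier counted from the separated molecules, wherever nothing else is named. For the step as drawn, the calculation finds a 9.9 kcal/mol barrier in electronic energy above the separated molecules at B3LYP-D3(BJ)/def2-SVP in the gas phase. The whole step carries a reaction energy that comes to -56.0 kcal/mol in electronic energy between the separate, relaxed molecules of the two sides at B3LYP-D3(BJ)/def2-SVP in the gas phase.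

What happens if the functional is kept and only the basis set is exchanged? Single points on those geometries then yield an 11.9 kcal/mol barrier in electronic energy above the separated molecules at B3LYP-D3(BJ)/def2-TZVP//B3LYP-D3(BJ)/def2-SVP in the gas phase. The same single points carry a reaction energy that comes to -51.1 kcal/mol in electronic energy between the separate, relaxed molecules of the two sides at B3LYP-D3(BJ)/def2-TZVP//B3LYP-D3(BJ)/def2-SVP in the gas phase. Set against B3LYP-D3(BJ)/def2-SVP, B3LYP-D3(BJ)/def2-TZVP//B3LYP-D3(BJ)/def2-SVP raises the barrier, counted from the separated molecules, by 2.0 kcal/mol; both barriers are in electronic energy in the gas phase.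

Now the reverse question: what if the basis set is kept and the functional is exchanged? The calculation then arrives at a 9.3 kcal/mol barrier in electronic energy above the separated molecules at PBE0-D3(BJ)/def2-SVP//B3LYP-D3(BJ)/def2-SVP in the gas phase. Beside it stands a reaction energy that comes to -64.3 kcal/mol in electronic energy between the separate, relaxed molecules of the two sides at PBE0-D3(BJ)/def2-SVP//B3LYP-D3(BJ)/def2-SVP in the gas phase. Set against B3LYP-D3(BJ)/def2-SVP, PBE0-D3(BJ)/def2-SVP//B3LYP-D3(BJ)/def2-SVP moves the barrier, counted from the separated molecules, by 0.6 kcal/mol: the two values count as about the same; both barriers are in electronic energy in the gas phase.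

One level remains, and it differs from the level of the geometry in functional and basis set alike. What do the same structures give there? Single points on the same geometries yield an 11.6 kcal/mol barrier in electronic energy above the separated molecules at M06-2X/6-31G(d)//B3LYP-D3(BJ)/def2-SVP in the gas phase. Beside that barrier comes a reaction energy that comes to -61.8 kcal/mol in electronic energy between the separate, relaxed molecules of the two sides at M06-2X/6-31G(d)//B3LYP-D3(BJ)/def2-SVP in the gas phase. Set against B3LYP-D3(BJ)/def2-SVP, M06-2X/6-31G(d)//B3LYP-D3(BJ)/def2-SVP raises the barrier, counted from the separated molecules, by 1.7 kcal/mol; both barriers are in electronic energy in the gas phase. Outside that comparison, ωB97M-V/def2-TZVP, which benchmarks usually find more accurate, gives this step a reaction energy of -59.6 kcal/mol on the same geometries.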